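Question: in the reaction `CC(C)[NH:9][CH:7]=O>>CC(C)[N:9]=[C:7]=O.[H][H]`, which bonds change, and how does the barrier of this step stand at two levels of theory and among its class?

N9 carries three groups as drawn: an isopropyl group through its methine carbon, the hydrogen H9 and the formyl carbon C7. C7 carries N9, the hydrogen H7 and a doubly bonded oxygen atom. The reactant `CC(C)NC=O` is isopropylformamide, an open-chain amide drawn neutral. Its class: steps of two public data sets, computed anew, in which bonds between the same elements form, break and change their order in the same pattern.

The two hydrogens that react stand on neighbouring atoms, H9 on N9 and H7 on C7, and a single bond, N9-C7, joins those two atoms. The isopropyl group is the one carbon substituent on N9; its methine carbon bears two methyl groups, and all its atoms keep their bonds on both sides of the arrow. The oxygen atom on C7 takes no part in the bond changes, and its double bond to C7 is drawn on both sides as well.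

Two bonds break in this step: C7-H7 and N9-H9. The new bond H9-H7 forms between those same two hydrogens and gives dihydrogen, `[H][H]`. N9-C7 rises to a double bond and gives isopropyl isocyanate, `CC(C)[N:9]=[C:7]=O`, in which N9 bears the isopropyl group and C7, C7 bears N9 and the oxygen atom, and neither atom bears a hydrogen. The reacting atoms are N9, H9, H7 and C7, and at the saddle point they form a ring of four atoms, running from N9 through H9 and H7 to C7 and back to N9.

Barriers from the minimum at the reactant end of the path, in electronic energy, in the gas phase, on geometries optimised at B3LYP-D3(BJ)/def2-SVP. From M06-2X/def2-TZVP to ωB97M-V/def2-TZVP this step's barrier goes from 85.7 kcal/mol to 84.2 kcal/mol: by -1.5 kcal/mol. Among the 52 steps of its class computed alike the median move is -1.1 kcal/mol; between -1.6 kcal/mol and -0.6 kcal/mol lie eight of ten: this step lies inside that span. For a next step of this class computed alike: add the class's median to the barrier at M06-2X/def2-TZVP and allow for 0.5 kcal/mol: in eight of ten or more of these steps the sum lay that near the barrier at ωB97M-V/def2-TZVP. For this step the sum is 84.6 kcal/mol and the barrier at ωB97M-V/def2-TZVP 84.2 kcal/mol: 0.4 kcal/mol apart, within the allowance; with nothing added the two barriers lie 1.5 kcal/mol apart; this step is itself among the 52 steps counted.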